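I start with what is drawn. One molecule is `CC(=O)[N-:2][N+:1](C)=[CH2:3]`. N1 carries a methyl group and a formal positive charge, and it is doubly bonded to the methylene carbon C3. N2 sits next to N1, carries the formal negative charge, and bears an acetyl group. The other molecule is `CO[CH:7]=[CH2:9]`. C7 carries the methoxy group. C9 is the bare methylene end of the double bond.

Now the product, `CO[C@@H:7]1[CH2:3][N:1](C)[N:2](C(C)=O)[CH2:9]1`. I trace the ring: C7, C3, N1, N2, C9, back to C7. Five atoms as drawn. So C3-C7 forms and N2-C9 forms. C3-N1 drops to a single bond. C7-C9 drops to a single bond. The methoxy carbon ends up next to C3, and the acetyl nitrogen next to C9. The formal charges on the two nitrogens are gone in the product.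

The saddle point located for this step is the endo one. Its geometry, and the minima on both sides, were optimised at B3LYP-D3(BJ)/def2-SVP in the gas phase. Every other level is a single point on those geometries.

I need a convention before any energy: barriers are counted from the separated molecules; unless something else is named they are given in electronic energy, in the gas phase, at B3LYP-D3(BJ)/def2-SVP.

What is open? How high is the barrier at the geometry's own level? What does another basis set with the same functional and dispersion term do to the number? What is the share of the dispersion term?

Shifts come before the barriers. I take the other basis set: in electronic energy in the gas phase, the change from B3LYP-D3(BJ)/def2-SVP to B3LYP-D3(BJ)/6-31G(d)//B3LYP-D3(BJ)/def2-SVP moves the barrier, counted from the separated molecules, by 0.1 kcal/mol, which counts as about the same. Then I turn to the dispersion term: at B3LYP-D3(BJ)/def2-SVP, in electronic energy, the D3(BJ) dispersion term lowers the barrier, counted from the separated molecules, by 8.2 kcal/mol.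

Now the barriers themselves. At the geometry's own level the calculation finds an 11.5 kcal/mol barrier in electronic energy above the separated molecules at B3LYP-D3(BJ)/def2-SVP in the gas phase. With the other basis set I get an 11.6 kcal/mol barrier in electronic energy above the separated molecules at B3LYP-D3(BJ)/6-31G(d)//B3LYP-D3(BJ)/def2-SVP in the gas phase. The third level has a 19.7 kcal/mol barrier in electronic energy above the separated molecules at B3LYP/def2-SVP//B3LYP-D3(BJ)/def2-SVP in the gas phase.

The reaction energies go in the same order of levels. The geometry's own level comes to a reaction energy of -42.1 kcal/mol in electronic energy between the separate, relaxed molecules of the two sides at B3LYP-D3(BJ)/def2-SVP in the gas phase. Next stands a reaction energy of -42.3 kcal/mol in electronic energy between the separate, relaxed molecules of the two sides at B3LYP-D3(BJ)/6-31G(d)//B3LYP-D3(BJ)/def2-SVP in the gas phase. The third entry is a reaction energy of -35.1 kcal/mol in electronic energy between the separate, relaxed molecules of the two sides at B3LYP/def2-SVP//B3LYP-D3(BJ)/def2-SVP in the gas phase.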